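`C=[C:7]1[CH-:9][N@@+:8]1(C)N`

One bond has to break, N8-C7, and one has to rise to a double bond, C9-C7: `C=[C:7]1[CH-:9][N@@+:8]1(C)N>>C=[C:7]=[CH:9][N:8](C)N`. The steps classed with this one are steps that start from one molecule, taken from a public data set and computed anew; they share one pattern of bonds with it: a carbon-nitrogen bond breaks and a carbon-carbon single bond becomes a double bond. In the steps of one class the same bonds change and the same ones share an atom; the members have at most 10 non-hydrogen atoms.

What is the starting molecule? It is uncharged overall, yet it carries two formal charges, one positive and one negative. Its core is a three-membered ring of one nitrogen and two carbons.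

What sits on each ring atom? N8 holds the positive charge and is a stereocentre as drawn. Beyond its ring bonds to C7 and C9, it bears a methyl group and an amino group. C9 holds the negative charge and bears one hydrogen. C7 bears no hydrogen, and its bond outside the ring is a double bond to a methylene end.

What does the step do to the ring? N8-C7 breaks, and that single cut opens the ring to an open chain.

What is new in the product? The product is an allene: C7 now bears two double bonds, one of them the new double bond to C9. N8 and C9 are now uncharged, and N8 stands as a substituent on C9, the allene end.

Barriers from the minimum at the reactant end of the path, in electronic energy, in the gas phase, on geometries optimised at B3LYP-D3(BJ)/def2-SVP. +1.8 kcal/mol: by so much this step's barrier moves from B3LYP-D3(BJ)/def2-SVP, 7.3 kcal/mol, to ωB97M-V/def2-TZVP, 9.1 kcal/mol. Among the 87 steps of its class computed alike the median move is +2.2 kcal/mol; between +0.6 kcal/mol and +4.3 kcal/mol lie eight of ten: this step lies inside that span. What to allow for on a next step of this class computed alike: 2.1 kcal/mol around the barrier at B3LYP-D3(BJ)/def2-SVP with the class's median added, as in eight of ten or more of these steps. Left as it stands, this step's 7.3 kcal/mol at B3LYP-D3(BJ)/def2-SVP lies 1.8 kcal/mol from its barrier at ωB97M-V/def2-TZVP; once the median is added the distance is 0.4 kcal/mol (the sum: 9.5 kcal/mol): within the allowance. This step is one of the 87 steps counted.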